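I start with the drawing: `Fc1ccccc1[C@@H:9]1[CH2:3][C:1](c2ccccc2)=[N:5]1>>Fc1ccccc1/[CH:9]=[N:5]\[C:1](c1ccccc1)=[CH2:3]`. C9 carries the ortho-fluorophenyl group and one hydrogen. C1 carries the phenyl group and is drawn double to N5. C3 is a methylene between C1 and C9. The ring has four atoms: C1, C3, C9 and N5. The right side shows an open chain. C3-C9 breaks. C1-N5 drops to a single bond. N5-C9 rises to a double bond. C3-C1 rises to a double bond. The step drawn here, read from left to right, is a four-electron ring opening of a 1-azetine.

Two questions are open. How high is the saddle point of this step? How far does that number differ from level to level? I take the saddle point and the minima on both sides from one optimisation, at B3LYP-D3(BJ)/def2-SVP in gas phase. Every other level is a single point on those structures. What follows is electronic energy at B3LYP-D3(BJ)/def2-SVP in the gas phase wherever nothing else is named, with each barrier counted from the reactant at its lowest located minimum.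

For this ring opening I start from a barrier of 35.8 kcal/mol in electronic energy above the reactant at its lowest located minimum at B3LYP-D3(BJ)/def2-SVP in the gas phase. On the same structures, the next calculation gives a barrier of 37.6 kcal/mol in electronic energy above the reactant at its lowest located minimum at B3LYP/def2-SVP//B3LYP-D3(BJ)/def2-SVP in the gas phase. I change the basis set and write down a barrier of 34.4 kcal/mol in electronic energy above the reactant at its lowest located minimum at B3LYP-D3(BJ)/def2-TZVP//B3LYP-D3(BJ)/def2-SVP in the gas phase. Now I turn to another name, and I have a barrier of 40.0 kcal/mol in electronic energy above the reactant at its lowest located minimum at M06-2X/6-311+G(d,p)//B3LYP-D3(BJ)/def2-SVP in the gas phase. The next name brings a barrier of 40.5 kcal/mol in electronic energy above the reactant at its lowest located minimum at ωB97M-V/def2-TZVP//B3LYP-D3(BJ)/def2-SVP in the gas phase. One name remains, and with it I reach a barrier of 41.6 kcal/mol in electronic energy above the reactant at its lowest located minimum at ωB97X-D/6-311+G(d,p)//B3LYP-D3(BJ)/def2-SVP in the gas phase.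

What about the two ends of the path? Which side lies lower, and does the answer stay the same at each level? I begin with a reaction energy of -1.8 kcal/mol in electronic energy between the separate, relaxed molecules of the two sides at B3LYP-D3(BJ)/def2-SVP in the gas phase. Next I note a reaction energy of 0.4 kcal/mol in electronic energy between the separate, relaxed molecules of the two sides at B3LYP/def2-SVP//B3LYP-D3(BJ)/def2-SVP in the gas phase. Then comes a reaction energy of -3.2 kcal/mol in electronic energy between the separate, relaxed molecules of the two sides at B3LYP-D3(BJ)/def2-TZVP//B3LYP-D3(BJ)/def2-SVP in the gas phase. I write beside it a reaction energy of 2.1 kcal/mol in electronic energy between the separate, relaxed molecules of the two sides at M06-2X/6-311+G(d,p)//B3LYP-D3(BJ)/def2-SVP in the gas phase. After that I have a reaction energy of 3.2 kcal/mol in electronic energy between the separate, relaxed molecules of the two sides at ωB97M-V/def2-TZVP//B3LYP-D3(BJ)/def2-SVP in the gas phase. The list closes with a reaction energy of 3.9 kcal/mol in electronic energy between the separate, relaxed molecules of the two sides at ωB97X-D/6-311+G(d,p)//B3LYP-D3(BJ)/def2-SVP in the gas phase.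

Back to the saddle point. How large is each shift against the level of the geometry? I keep the same order. Going from B3LYP-D3(BJ)/def2-SVP to B3LYP/def2-SVP//B3LYP-D3(BJ)/def2-SVP, in electronic energy in the gas phase, raises the barrier, counted from the reactant at its lowest located minimum, by 1.8 kcal/mol. Next, going from B3LYP-D3(BJ)/def2-SVP to B3LYP-D3(BJ)/def2-TZVP//B3LYP-D3(BJ)/def2-SVP, in electronic energy in the gas phase, lowers the barrier, counted from the reactant at its lowest located minimum, by 1.4 kcal/mol. Then, going from B3LYP-D3(BJ)/def2-SVP to M06-2X/6-311+G(d,p)//B3LYP-D3(BJ)/def2-SVP, in electronic energy in the gas phase, raises the barrier, counted from the reactant at its lowest located minimum, by 4.1 kcal/mol. I go on: going from B3LYP-D3(BJ)/def2-SVP to ωB97M-V/def2-TZVP//B3LYP-D3(BJ)/def2-SVP, in electronic energy in the gas phase, raises the barrier, counted from the reactant at its lowest located minimum, by 4.7 kcal/mol. And to close, going from B3LYP-D3(BJ)/def2-SVP to ωB97X-D/6-311+G(d,p)//B3LYP-D3(BJ)/def2-SVP, in electronic energy in the gas phase, raises the barrier, counted from the reactant at its lowest located minimum, by 5.8 kcal/mol.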